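`C[B:5](C)[O:6][CH:7]=[CH2:8].C[C@H](F)[CH:4]=[O:9]`

The ring of atoms in which the bonds change holds six members, B5, O6, C7, C8, C4 and O9, and the reaction runs `C[B:5](C)[O:6][CH:7]=[CH2:8].C[C@H](F)[CH:4]=[O:9]>>C[C@H](F)[C@@H:4]([CH2:8][CH:7]=[O:6])[O:9][B:5](C)C`. As drawn, from left to right, this step is an aldol addition of a boron enolate to an aldehyde over a ring of six in which boron passes from the enolate's oxygen to the aldehyde's. Partner A is `[CH2:8]=[CH:7][O:6][B:5](C)C`, which bears B5, O6, C7 and C8, and partner B is `C[C@H](F)[CH:4]=[O:9]`, which bears C4 and O9. Read from the drawing, C8-C4 and B5-O9 are the two bonds that form, and O6-B5 is the one that breaks. Within the same ring, C7-O6 rises to a double bond, C8-C7 drops to a single bond and O9-C4 drops to a single bond. Around the ring, B5 carries two methyl groups, C8 is a methylene end, and C4 carries a hydrogen and a carbon that bears fluorine, a methyl group and a hydrogen.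

The drawing leaves several matters open. Which pairing of frontier orbitals lies closer in energy? How long are the bonds at the transition state, and which of the bonds that form has come further there? How high is the barrier, and where does the step end?

Between the two partners, the gap from the HOMO of partner B to the LUMO of partner A at B3LYP-D3(BJ)/def2-SVP, 7.4 eV, is larger than the gap from the HOMO of partner A to the LUMO of partner B at B3LYP-D3(BJ)/def2-SVP, 5.6 eV. The ring at the transition state is a chair. The optimised structure has lengths of 2.46 Å for C8-C4 and 1.64 Å for B5-O9 and 1.49 Å for O6-B5 at the transition state. For the progress of each bond, by bond order is meant the Wiberg bond order in the IAO basis, by charge the IAO charge, at B3LYP-D3(BJ)/def2-SVP. The three bonds that form and break show C8-C4 with a bond order of 0.20 at the transition state, B5-O9 with a bond order of 0.61 and O6-B5 with a bond order of 0.82. The three remaining bonds of the ring show C7-O6 with a bond order of 1.24, C8-C7 with a bond order of 1.61 and O9-C4 with a bond order of 1.55. Of the two bonds that form, B5-O9 is further along than C8-C4 at the transition state: C8-C4 stands at 20% of its change in bond order at the transition state, and B5-O9 stands at 48% of its change in bond order. For the bond that breaks, O6-B5 stands at 28% of its change in bond order, and at the transition state, O6-B5 is less advanced than B5-O9. Over the whole ring, on average the three forming and breaking bonds stand at 32% of their change in bond order at the transition state, and the transition state is early.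

How high, then, is the climb to this saddle point? Here the level is ωB97M-V/def2-TZVP//B3LYP-D3(BJ)/def2-SVP in the gas phase, energies are told in electronic energy with zero-point energy and a barrier is measured from the complex of the two partners, save where something else is named. The calculation gives an 8.6 kcal/mol barrier at ωB97M-V/def2-TZVP//B3LYP-D3(BJ)/def2-SVP in the gas phase, in electronic energy with zero-point energy, above the complex of the two partners. The step ends with a -23.3 kcal/mol reaction energy at ωB97M-V/def2-TZVP//B3LYP-D3(BJ)/def2-SVP in the gas phase, in electronic energy with zero-point energy, between the minima at the two ends of the path.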